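A: The step as drawn is `C[B:4](C)[C@@H:9]1[CH:5]=[CH:6][C:3](C)=[CH:2]1>>C[B:4](C)[C@H:5]1[CH:9]=[CH:2][C:3](C)=[CH:6]1`. On the left the dimethylboryl group sits on C9, a ring carbon that also carries one hydrogen, and its neighbours in the ring are C5 and C2. The ring has five carbons. Its one other substituent is the methyl group on C3.

B: And on the right?

A: There the boryl group stands on C5. B4-C5 forms and B4-C9 breaks. C9-C2 rises to a double bond and C6-C3 rises to a double bond, C5-C6 drops to a single bond and C3-C2 drops to a single bond.

B: What class of step is that?

A: The step drawn here, read from left to right, is a [1,5]-sigmatropic shift of a boryl group around a cyclopentadiene ring. The two sides of this step are mirror images of one molecule, which a drawing without stereo marks does not show: the step is degenerate.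

B: What would one expect from the structures alone?

A: The forecaster pictured the boron bridging C9 and C5. It reasoned that the empty p orbital on boron would accept density from the adjacent double bond as the old bond stretches. It argued that a group that walks rather than breaks free should face a barrier below a full bond dissociation and below carbon or hydrogen shifts in the same ring.

B: And the two ends of the step?

A: The forecaster concluded from the ring connectivity that the product would be the enantiomer of the reactant. The reaction energy should then be essentially zero.

B: How high is the climb, then?

A: What follows is electronic energy at ωB97M-V/def2-TZVP on geometries from B3LYP-D3(BJ)/def2-SVP in the gas phase wherever nothing else is named, with each barrier counted from the reactant at its lowest located minimum. The calculation gives a barrier of 4.7 kcal/mol in electronic energy above the reactant at its lowest located minimum at ωB97M-V/def2-TZVP//B3LYP-D3(BJ)/def2-SVP in the gas phase. Concerning the height of the saddle point, the blind forecast of 12.0 kcal/mol for the barrier in electronic energy above the reactant at its lowest located minimum at ωB97M-V/def2-TZVP//B3LYP-D3(BJ)/def2-SVP in the gas phase came out 7.3 kcal/mol too high.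

B: What comes out from the minimum at the reactant end of the path?

A: That starting point carries a barrier of 4.3 kcal/mol in electronic energy above the minimum at the reactant end of the path at ωB97M-V/def2-TZVP//B3LYP-D3(BJ)/def2-SVP in the gas phase.

B: And with the same geometries at other levels?

A: Keeping the structures of the saddle point and of the minima on both sides as B3LYP-D3(BJ)/def2-SVP gave them, the barrier in electronic energy above the reactant at its lowest located minimum in the gas phase is 5.0 kcal/mol at B3LYP-D3(BJ)/def2-SVP, 3.9 kcal/mol at M06-2X/6-311+G(d,p), 3.0 kcal/mol at M06-2X/6-31G(d) and 4.7 kcal/mol at ωB97M-V/def2-TZVP.

B: Set each against the level of the geometry.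

A: Set against B3LYP-D3(BJ)/def2-SVP, M06-2X/6-311+G(d,p)//B3LYP-D3(BJ)/def2-SVP lowers the barrier, counted from the reactant at its lowest located minimum, by 1.1 kcal/mol, both in electronic energy in the gas phase. Set against B3LYP-D3(BJ)/def2-SVP, M06-2X/6-31G(d)//B3LYP-D3(BJ)/def2-SVP lowers the barrier, counted from the reactant at its lowest located minimum, by 2.0 kcal/mol, both in electronic energy in the gas phase.

B: Does a continuum medium move the barrier?

A: Going from the gas phase to a conductor-like polarizable continuum model of acetonitrile at B3LYP-D3(BJ)/def2-SVP, in electronic energy, moves the barrier, counted from the reactant at its lowest located minimum, by 0.0 kcal/mol, which counts as about the same. Next, going from the gas phase to the SMD (solvation model based on density) continuum model of acetonitrile at B3LYP-D3(BJ)/def2-SVP, in electronic energy, moves the barrier, counted from the reactant at its lowest located minimum, by 0.1 kcal/mol, which counts as about the same. Then, going from the gas phase to a conductor-like polarizable continuum model of toluene at B3LYP-D3(BJ)/def2-SVP, in electronic energy, moves the barrier, counted from the reactant at its lowest located minimum, by 0.0 kcal/mol, which counts as about the same. Last, going from the gas phase to the SMD (solvation model based on density) continuum model of toluene at B3LYP-D3(BJ)/def2-SVP, in electronic energy, moves the barrier, counted from the reactant at its lowest located minimum, by 0.0 kcal/mol, which counts as about the same.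

B: Where does the step lead?

A: The path closes with a reaction energy in electronic energy between the minima at the two ends of the path at ωB97M-V/def2-TZVP//B3LYP-D3(BJ)/def2-SVP in the gas phase that comes to 0.0 kcal/mol. The geometry's own level shows a reaction energy in electronic energy between the minima at the two ends of the path at B3LYP-D3(BJ)/def2-SVP in the gas phase that comes to 0.0 kcal/mol. The two sides have a reaction energy in electronic energy between the separate, relaxed molecules of the two sides at ωB97M-V/def2-TZVP//B3LYP-D3(BJ)/def2-SVP in the gas phase that comes to 0.0 kcal/mol. The blind forecast of 0.0 kcal/mol for the reaction energy in electronic energy between the separate, relaxed molecules of the two sides at ωB97M-V/def2-TZVP//B3LYP-D3(BJ)/def2-SVP in the gas phase came out exactly right, which counts as a hit.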